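`CO/[CH:9]=[CH:3]/[CH:7]=[CH2:4].C/[CH:8]=[CH:5]/[N+](=O)[O-]`

What happens to this cycloaddition when the methoxy group on the diene is replaced by an ethyl group?

Start with the bonds. Two new bonds form, C4-C8 and C9-C5, and they close a ring of six carbons. Around that ring, C8-C5 drops to a single bond, C4-C7 and C3-C9 drop to single bonds, and C7-C3 rises to a double bond. Written out with its labels, the methoxy member is `CO/[CH:9]=[CH:3]/[CH:7]=[CH2:4].C/[CH:8]=[CH:5]/[N+](=O)[O-]>>CO[C@H:9]1[CH:3]=[CH:7][CH2:4][C@H:8](C)[C@H:5]1[N+](=O)[O-]`. The ethyl member starts from `CC/[CH:9]=[CH:3]/[CH:7]=[CH2:4]` and meets the same partner, `C/C=C/[N+](=O)[O-]`.

Now look at where the change sits. Only the group on C9 differs between the two members, and C9 is one of the atoms that gains a new bond: the group stands directly on a reacting atom. C4, at the other end of the diene, carries hydrogens alone. That leaves three things to ask. What happens to the barrier? What happens to C9-C5, right at the changed atom? And does C4-C8, at the other end, respond as well?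

A word on the energies: energies are given in electronic energy at ωB97M-V/def2-TZVP//B3LYP-D3(BJ)/def2-SVP in the gas phase, unless something else is named, and a barrier is counted from the separated molecules. In the calculation, from the methoxy member to the ethyl member the barrier in electronic energy above the separated molecules at ωB97M-V/def2-TZVP//B3LYP-D3(BJ)/def2-SVP in the gas phase goes up by 1.4 kcal/mol, from 14.4 kcal/mol to 15.8 kcal/mol.

Now take the transition state of each member, one bond at a time. The bond to ask about now is C9-C5, on the atom that carries the group. How long is it? C9-C5 at the transition state of the ethyl member, 2.49 Å, is shorter than that bond at the transition state of the methoxy member, 2.63 Å. How far has it come? For that question, the bond orders are of Wiberg's kind, in the IAO basis, at B3LYP-D3(BJ)/def2-SVP. On that scale, the share of its change in bond order that C9-C5 has made at the transition state of the ethyl member, 23%, is larger than that at the transition state of the methoxy member, 16%.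

Turn then to C4-C8, at the methylene end of the diene. How long is this one? C4-C8 at the transition state of the methoxy member, 2.01 Å, is shorter than that bond at the transition state of the ethyl member, 2.08 Å. As for its bond order, C4-C8 has covered 50% of the way to its product bond order at the transition state of the methoxy member, and C4-C8 has covered 45% of the way to its product bond order at the transition state of the ethyl member.

Within each member, which new bond has come further? At the transition state of the methoxy member, C9-C5 is less advanced than C4-C8, and at the transition state of the ethyl member, C9-C5 is less advanced than C4-C8. And the position of the saddle point on the path? The transition state is early in both members.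

Where does the step end? For the finished ring, the reaction energy in electronic energy between the separate, relaxed molecules of the two sides at ωB97M-V/def2-TZVP//B3LYP-D3(BJ)/def2-SVP in the gas phase for the ethyl member, -46.2 kcal/mol, is lower than that for the methoxy member, -41.8 kcal/mol.

Which bond length at the transition state goes with the barrier in this pair?

In this pair the lower barrier in electronic energy above the separated molecules at ωB97M-V/def2-TZVP//B3LYP-D3(BJ)/def2-SVP in the gas phase goes with the shorter C4-C8 distance at the transition state.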